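The bonds to be made and broken stand in the labelled reaction `C/[N+:4]([O-:5])=[CH:6]/C#N.CS(=O)(=O)/[N:1]=[CH:8]/C>>CS(=O)(=O)[N:1]1[C@@H:6](C#N)[N:4](C)[O:5][C@@H:8]1C`. As drawn, from left to right, this step is a 1,3-dipolar cycloaddition of a nitrone to an imine. Two bonds form, C6-N1 and O5-C8, and each joins an atom of one molecule to an atom of the other. C6-N4 drops to a single bond, and N1-C8 drops to a single bond. The nitrone `C/[N+:4]([O-:5])=[CH:6]/C#N` carries a methyl group on N4, and N4 bears the formal positive charge; O5, bonded to N4, bears the formal negative charge. Its carbon C6 holds one hydrogen and the cyano group. The imine `CS(=O)(=O)/[N:1]=[CH:8]/C` carries the methylsulfonyl group on N1, while C8 holds one hydrogen and a methyl group. The product `CS(=O)(=O)[N:1]1[C@@H:6](C#N)[N:4](C)[O:5][C@@H:8]1C` is a single molecule with a saturated five-membered ring, running N1, C6, N4, O5, C8 and back to N1, with two nitrogens, one oxygen and two carbons as its members. Its formal charges are gone. N1 carries three single bonds: to C6, to C8 and to the sulfur of the methylsulfonyl group. C6 and C8 are stereocentres, each drawn with a defined configuration: C6 bears hydrogen, the cyano group, N1 and N4; C8 bears hydrogen, methyl, N1 and O5. A reaction energy is the difference between the separate, relaxed molecules of the two sides; both levels are run on one set of geometries, from B3LYP-D3(BJ)/def2-SVP; the comparison is of electronic energies in the gas phase. For this step the calculation gives a reaction energy of -7.9 kcal/mol at B3LYP/def2-SVP and of -18.9 kcal/mol at B3LYP-D3(BJ)/def2-SVP: a shift of -11.0 kcal/mol. For this class (73 counted steps), the median shift is -7.5 kcal/mol and eight of ten fall between -8.5 kcal/mol and -6.2 kcal/mol; this step, one of those counted, lies under that span. For a further step of this class, its reaction energy at B3LYP/def2-SVP less 7.5 kcal/mol stands for the one at B3LYP-D3(BJ)/def2-SVP, with a margin of 1.3 kcal/mol, that span's farthest reach from its median; the margin is on the shift between the two levels alone, not on how accurate either level is. For this step the rule yields -7.9 kcal/mol less 7.5 kcal/mol, that is -15.4 kcal/mol; at B3LYP-D3(BJ)/def2-SVP the calculation gives -18.9 kcal/mol, a gap of 3.5 kcal/mol, outside the margin; if the 7.5 kcal/mol is left out, the gap comes to 11.0 kcal/mol.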